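`O=c1o[cH:4][cH:2][cH:9][cH:1]1.C1CC1[CH:7]=[CH2:8]>>O=C1O[C@@H:4]2[CH:2]=[CH:9][C@H:1]1[C@@H:7](C1CC1)[CH2:8]2`

`O=c1o[cH:4][cH:2][cH:9][cH:1]1.CCS[CH:7]=[CH2:8]>>CCS[C@@H:7]1[C@H:1]2C(=O)O[C@H:4]([CH:2]=[CH:9]2)[CH2:8]1`

The two reactions drawn here belong to one class: read from left to right, each is a Diels-Alder reaction of a 2-pyrone with an alkene.

The single change between the two structures is the group on C7 of the alkene: a cyclopropyl group, bound through one of its ring carbons, in the cyclopropyl member, and an ethylthio group, bound through its sulfur atom, in the ethylthio member. The rest of the drawing is common to both. The pyrone is a six-membered ring of five carbons and one oxygen; the carbonyl carbon stands between the ring oxygen and C1, and C4 is bonded to the ring oxygen on the other side. Its diene runs C1, C9, C2, C4. The alkene has two carbons, C7 and C8, and C8 is a methylene end. In both reactions two bonds form, C1-C7 and C4-C8, and no bond breaks. C7-C8 drops to a single bond, as do C1-C9 and C2-C4, while C9-C2 rises to a double bond. The changed group sits directly on a reacting atom: C7 is the partner of C1, the ring carbon next to the carbonyl carbon, in a new bond. Each product is a bridged bicyclic lactone, with C1 and C4 as bridgeheads, linked by C9-C2, by C7-C8 and by the ester bridge of carbonyl carbon and ring oxygen.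

For either member a barrier is the height above the separated molecules; both media use one set of geometries, optimised in the gas phase; the barriers are given in electronic energy, all of them at B3LYP-D3(BJ)/def2-SVP; gaps of 1.0 kcal/mol or less are left uncalled.

The cyclopropyl member comes to a barrier of 16.4 kcal/mol in the gas phase, the ethylthio member to one of 13.2 kcal/mol: the two lie 3.2 kcal/mol apart, and the ethylthio member has the lower barrier.

In a conductor-like polarizable continuum model of acetonitrile the barrier is 16.5 kcal/mol for the cyclopropyl member and 12.6 kcal/mol for the ethylthio member, a gap of 3.9 kcal/mol with the ethylthio member as the lower.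

From the gas phase to the conductor-like model of acetonitrile the cyclopropyl member's barrier moves by +0.1 kcal/mol and the ethylthio member's by -0.6 kcal/mol; the gap between the two, counted as the ethylthio member's barrier less the cyclopropyl member's, changes from -3.2 kcal/mol to -3.9 kcal/mol, by 0.7 kcal/mol.

For the 183 pairs counted in this class, which 132 reactions make up, a barrier's move has a median size of 0.6 kcal/mol, a gap's move one of 0.6 kcal/mol, and eight of ten gaps move by no more than 1.2 kcal/mol; the order that is called in the gas phase, in 132 pairs, stands in the conductor-like model of acetonitrile in 114, is turned round in none and is too close to call in 18; this pair is among those counted.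

If a further pair of this class is in question, take the gap in the gas phase as the estimate of the gap in the conductor-like model of acetonitrile, usually to within 1.2 kcal/mol; a barrier by itself moves by 0.6 kcal/mol in the median, no further than a gap (0.6 kcal/mol); how true the continuum model is lies outside these numbers.

For this pair the gap's move is 0.7 kcal/mol: within the 1.2 kcal/mol that covers eight cases of ten; the order of the two holds, with the ethylthio member the lower in the gas phase as in the conductor-like model of acetonitrile.

How often such an estimate holds was counted on some computed cases of the class; for further cases it may hold less often.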